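Look at the sulfur on the left of this reaction: `CC[S:9]([CH2:5][CH3:6])=[N:8]S(=O)(=O)c1ccc(F)cc1>>[CH2:6]=[CH2:5].CC[S:9][NH:8]S(=O)(=O)c1ccc(F)cc1`. S9 carries two ethyl groups and a double bond to N8, and N8 carries a sulfonyl group, whose sulfur holds two oxygens and a phenyl ring with fluorine in the para position.

The step drawn here, read from left to right, is a syn elimination of a sulfilimine over five centres, the nitrogen taking the beta hydrogen, giving an alkene and a sulfenamide.

What stands on the left? One molecule, the sulfilimine `CC[S:9]([CH2:5][CH3:6])=[N:8]S(=O)(=O)c1ccc(F)cc1`, and you can tell its two ethyl groups apart by the labels. In the labelled ethyl group, C5 is the methylene carbon bonded to S9, and C6 is the methyl carbon, which bears H6 and two further hydrogens. Count the neighbours on this side and you find three on S9, the two ethyl carbons and N8, and two on N8, S9 and the sulfonyl sulfur.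

What stands on the right? Two molecules. One is ethene, `[CH2:6]=[CH2:5]`, built from C5 and C6, each with two hydrogens. The other is the sulfenamide `CC[S:9][NH:8]S(=O)(=O)c1ccc(F)cc1`, in which S9 has two neighbours, an ethyl carbon and N8, both joined by single bonds, and N8 has three: S9, the former H6 and the sulfonyl sulfur.

Which bond is new? H6-N8 forms, as H6 passes from C6 to N8. Which bonds are gone? H6-C6 breaks, and C5-S9 breaks, which takes the labelled ethyl group off S9 as ethene. Between the two carbons, C6-C5 rises to a double bond.

The comparison is of electronic energies in the gas phase; the two levels differ in how the energy is computed, not in the structures: the geometries are those of B3LYP-D3(BJ)/def2-SVP; by reaction energy is meant the difference between the separate, relaxed molecules of the two sides. This step's reaction energy reads 1.5 kcal/mol at B3LYP-D3(BJ)/def2-SVP and 7.3 kcal/mol at ωB97M-V/def2-TZVP; the shift is +5.8 kcal/mol. For this class (95 counted steps), the same change of level shifts the reaction energy by +4.6 kcal/mol in the median, by +3.8 kcal/mol to +5.8 kcal/mol in eight of ten; this step, one of those counted, lies at the upper end of that span. For a further step in this class, the estimate of the reaction energy at ωB97M-V/def2-TZVP is the value at B3LYP-D3(BJ)/def2-SVP plus 4.6 kcal/mol, allowing 1.2 kcal/mol, that span's farthest reach from its median; the margin is on the shift between the two levels alone, not on how accurate either level is. Worked on this step, 1.5 kcal/mol plus 4.6 kcal/mol makes 6.1 kcal/mol; the value computed at ωB97M-V/def2-TZVP is 7.3 kcal/mol, 1.2 kcal/mol away, inside the margin; if the 4.6 kcal/mol is left out, the gap comes to 5.8 kcal/mol.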